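A: On seeing the structures, the forecaster thought of an intramolecular hydrogen shift. Here is the step: `N[c:7]1[cH:1][cH:4][n:3]([CH3:10])[cH:6]1>>N[C@@H:7]1[CH:1]=[CH:4][N+:3]([CH2-:10])=[CH:6]1`. The reactant is `Cn1ccc(N)c1`, the product `[CH2-][N+]1=C[C@H](N)C=C1`.

B: What can be read off the drawing itself?

A: H10 sits on the methyl carbon C10, which is bonded to the ring nitrogen N3. In the product the former H10 sits on C7, the ring carbon that bears the amino group. C10-H10 breaks and C7-H10 forms. The product is drawn with a positive formal charge on N3 and a negative one on C10.

B: And how did the forecaster get from there to a barrier?

A: The forecaster pictured a tight, bent arrangement around the hydrogen, in which the two partial bonds could not be collinear. It reasoned that such a constrained shift would be costly by itself. The forecaster argued further that the product would lose the delocalised stabilisation of the ring and would carry separated charges. It expected the product to lie high above the reactant, and it expected the barrier to be high for both reasons.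

B: What about the look of the transition state?

A: The forecaster inferred that a step so costly in energy should have a late transition state. It expected the hydrogen to be closer to C7 than to C10, with the breaking bond stretched and the forming bond somewhat shorter than that.

B: Then the calculation. Whose numbers are these?

A: That comes before anything else.

Bond orders (Wiberg, IAO basis) and IAO charges are ours, at B3LYP-D3(BJ)/def2-SVP on the geometries of the data set of Grambow, Pattanaik and Green, as is any energy named at that level. The saddle point and the energies at B97-D3/def2-mSVP are that set's own: electronic energies in the gas phase, each side as the set optimised it. The set checked that the motion of the imaginary mode fits the bonds that change, and it reports no path followed down from the saddle point.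

B: Geometry before energy. Where is the hydrogen at the saddle point?

A: The calculation gives 1.43 Å for C7-H10 and 1.96 Å for C10-H10 at the transition state. For reference, it gives C10-H10 at 1.10 Å in the reactant and C7-H10 at 1.11 Å in the product.

B: And the bond orders?

A: The calculation finds C7-H10 with a bond order of 0.51 at the transition state and C10-H10 with a bond order of 0.37. On the two as a pair: the two forming and breaking bonds have made 60% of their change in bond order on average.

B: Does the hydrogen carry charge there?

A: The calculation puts 0.14 e on H10 in the reactant and 0.00 e on H10 at the transition state.

B: Now the energies.

A: The calculation gives a 99.3 kcal/mol barrier above the reactant. Beside it stands a reaction energy that comes to 50.7 kcal/mol. For the way back there is a reverse barrier above the product that comes to 48.6 kcal/mol.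

B: Take the verdicts one at a time. The barrier?

A: On the barrier: the blind forecast of 78.0 kcal/mol for the barrier lies 21.3 kcal/mol under the calculated value.

B: The position of the transition state?

A: On the position: the blind forecast that the transition state would be late does not hold: this is a central transition state.

B: The forming bond?

A: On C7-H10: the blind forecast of 1.36 Å for C7-H10 at the transition state is 0.07 Å shorter than the calculated value and counts as a hit.

B: And the breaking one?

A: On C10-H10: the forecast of 1.48 Å for C10-H10 is 0.48 Å shorter than the calculated value.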